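`FC(F)(F)C[C:6]#[CH:9].C1CO[BH:4]O1`

Start with the alkyne. C9 is the end carbon and still carries its own hydrogen, while C6 carries a methylene group, and that methylene carries a trifluoromethyl group. In the other partner, B4 stands in a five-membered ring, bonded to two ring oxygens, and it also carries H4. The reaction as drawn is `FC(F)(F)C[C:6]#[CH:9].C1CO[BH:4]O1>>FC(F)(F)C/[CH:6]=[CH:9]/[B:4]1OCCO1`. As drawn, from left to right, this step is a hydroboration of an alkyne by a free monomeric borane, boron and hydrogen adding to one side over four centres. C9-B4 forms, C6-H4 forms, and B4-H4 breaks. The product is an alkene with the boron ring on C9 and the former H4 on C6.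

If I quote a barrier for this step, how far does the number depend on the level I pick? Which way does it shift with the basis set, and which way with the functional? Here the level is B3LYP-D3(BJ)/def2-SVP in the gas phase, energies are told in electronic energy and a barrier is measured from the separated molecules, save where something else is named. The saddle point and the minima on both sides were optimised at B3LYP-D3(BJ)/def2-SVP, and each other level here is a single point on those geometries.

Begin with the change of basis set alone: from B3LYP-D3(BJ)/def2-SVP to B3LYP-D3(BJ)/6-31G(d)//B3LYP-D3(BJ)/def2-SVP the barrier, counted from the separated molecules, rises by 2.2 kcal/mol; both barriers are in electronic energy in the gas phase. The next level keeps that basis set and has another functional: from B3LYP-D3(BJ)/def2-SVP to B3LYP/6-31G(d)//B3LYP-D3(BJ)/def2-SVP the barrier, counted from the separated molecules, rises by 6.9 kcal/mol; both barriers are in electronic energy in the gas phase. Last comes a third functional on that basis set: from B3LYP-D3(BJ)/def2-SVP to M06-2X/6-31G(d)//B3LYP-D3(BJ)/def2-SVP the barrier, counted from the separated molecules, moves by 0.7 kcal/mol: the two values count as about the same; both barriers are in electronic energy in the gas phase.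

How high is the barrier itself at each of these levels? The starting figure for the step is a barrier that comes to 33.6 kcal/mol above the separated molecules, in electronic energy at B3LYP-D3(BJ)/def2-SVP in the gas phase. With the new basis set, the calculation has a barrier that comes to 35.8 kcal/mol above the separated molecules, in electronic energy at B3LYP-D3(BJ)/6-31G(d)//B3LYP-D3(BJ)/def2-SVP in the gas phase. Next in line stands a barrier that comes to 40.5 kcal/mol above the separated molecules, in electronic energy at B3LYP/6-31G(d)//B3LYP-D3(BJ)/def2-SVP in the gas phase. The last of the four is a barrier that comes to 34.3 kcal/mol above the separated molecules, in electronic energy at M06-2X/6-31G(d)//B3LYP-D3(BJ)/def2-SVP in the gas phase.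

And what separates the product from the two starting molecules, taken in the same order of levels? The step opens this list with a -54.7 kcal/mol reaction energy between the separate, relaxed molecules of the two sides, in electronic energy at B3LYP-D3(BJ)/def2-SVP in the gas phase. The second entry is a -54.4 kcal/mol reaction energy between the separate, relaxed molecules of the two sides, in electronic energy at B3LYP-D3(BJ)/6-31G(d)//B3LYP-D3(BJ)/def2-SVP in the gas phase. The third entry is a -50.7 kcal/mol reaction energy between the separate, relaxed molecules of the two sides, in electronic energy at B3LYP/6-31G(d)//B3LYP-D3(BJ)/def2-SVP in the gas phase. The list closes with a -52.6 kcal/mol reaction energy between the separate, relaxed molecules of the two sides, in electronic energy at M06-2X/6-31G(d)//B3LYP-D3(BJ)/def2-SVP in the gas phase.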